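Let us put the step on the board, `[CH:6]#[N+:7][CH2-:3].c1ccc(CC[C:2]#[CH:5])cc1>>c1ccc(CC[C:2]2=[CH:5][CH2:3][N:7]=[CH:6]2)cc1`, and begin with the bonds. Two bonds have to be made: C6-C2 and C3-C5. No bond is drawn as breaking outright, and both C2-C5 and C6-N7 are drawn triple on the left and double on the right. On the left, C6 is the hydrogen-bearing carbon at the end of the triple bond to N7, and C3 is the methylene end, joined to N7 on the other side. N7 carries the formal positive charge and C3 the formal negative one. In the alkyne, C5 is the terminal carbon, and C2 bears the two-carbon chain that ends in the benzene ring. The product has a five-membered ring, with that chain still attached.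

The step drawn here, read from left to right, is a 1,3-dipolar cycloaddition of a nitrile ylide to an alkyne.

So what do we want to pin down here? How high is the saddle point between these partners? What happens to that number when we keep the structures and change the level of theory? What happens when a continuum medium surrounds them? And where does the step end?

Barriers are counted from the separated molecules; unless something else is named they are given in electronic energy, in the gas phase, at ωB97M-V/def2-TZVP//B3LYP-D3(BJ)/def2-SVP. For this step the calculation finds a barrier of 8.0 kcal/mol in electronic energy above the separated molecules at ωB97M-V/def2-TZVP//B3LYP-D3(BJ)/def2-SVP in the gas phase. That is one number for one saddle point, so let us write its neighbours beside it on the board. With the saddle point and the minima on both sides kept as optimised at B3LYP-D3(BJ)/def2-SVP, the barrier in electronic energy above the separated molecules in the gas phase comes to 5.4 kcal/mol at B3LYP-D3(BJ)/def2-SVP, 6.8 kcal/mol at M06-2X/6-311+G(d,p), 5.7 kcal/mol at M06-2X/6-31G(d), 8.3 kcal/mol at M06-2X/def2-TZVP and 8.0 kcal/mol at ωB97M-V/def2-TZVP.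

Now we read each entry against the level that supplied the geometries. Taking the shifts in turn, in electronic energy in the gas phase, the change from B3LYP-D3(BJ)/def2-SVP to M06-2X/6-311+G(d,p)//B3LYP-D3(BJ)/def2-SVP raises the barrier, counted from the separated molecules, by 1.4 kcal/mol. Next on the board, in electronic energy in the gas phase, the change from B3LYP-D3(BJ)/def2-SVP to M06-2X/6-31G(d)//B3LYP-D3(BJ)/def2-SVP moves the barrier, counted from the separated molecules, by 0.3 kcal/mol, which counts as about the same. And for the third entry, in electronic energy in the gas phase, the change from B3LYP-D3(BJ)/def2-SVP to M06-2X/def2-TZVP//B3LYP-D3(BJ)/def2-SVP raises the barrier, counted from the separated molecules, by 2.9 kcal/mol.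

The medium is the next question on our list. Two continuum models of one solvent come up, then two of another. For the one solvent, going from the gas phase to a conductor-like polarizable continuum model of acetonitrile at B3LYP-D3(BJ)/def2-SVP, in electronic energy, raises the barrier, counted from the separated molecules, by 3.3 kcal/mol. With its second model, going from the gas phase to the SMD (solvation model based on density) continuum model of acetonitrile at B3LYP-D3(BJ)/def2-SVP, in electronic energy, raises the barrier, counted from the separated molecules, by 2.7 kcal/mol. Turning to the other solvent, going from the gas phase to a conductor-like polarizable continuum model of toluene at B3LYP-D3(BJ)/def2-SVP, in electronic energy, raises the barrier, counted from the separated molecules, by 1.8 kcal/mol. With its second model, going from the gas phase to the SMD (solvation model based on density) continuum model of toluene at B3LYP-D3(BJ)/def2-SVP, in electronic energy, raises the barrier, counted from the separated molecules, by 1.4 kcal/mol.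

What remains is where the path ends, with the five-membered ring closed. The step comes with a reaction energy of -86.1 kcal/mol in electronic energy between the minima at the two ends of the path at B3LYP-D3(BJ)/def2-SVP in the gas phase. The step carries a reaction energy of -90.4 kcal/mol in electronic energy between the minima at the two ends of the path at ωB97M-V/def2-TZVP//B3LYP-D3(BJ)/def2-SVP in the gas phase.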